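Student: When a barrier is quoted for this fragmentation, how far does the number depend on the level at which it is quoted?

Tutor: Let us begin with the molecule, `NN[C:4](O[CH2:9][CH:7](O)[CH3:1])=[O:5]`. The carbonyl carbon C4 carries the hydrazine nitrogen, the carbonyl oxygen O5 and an ester oxygen. That ester oxygen is bonded to the methylene carbon C9. C9 is joined to C7, which bears a hydroxyl group and the methyl carbon C1, and H1 is one of the hydrogens on C1.

Now read the products, `O[CH:7]=[CH2:1]` and `NN[C:4]1([OH:5])O[CH2:9]1`. The first keeps C7, its hydroxyl group and C1. The second keeps C4, O5, the ester oxygen, C9 and the hydrazine unit. C7-C9 breaks, and the chain is cut into two molecules. C1-H1 breaks as well, and O5-H1 forms: the hydrogen passes from the methyl carbon to the carbonyl oxygen. C9-C4 forms. The ester oxygen is bonded to both of these carbons, and the second product holds a ring of three atoms. C7-C1 rises to a double bond, and C4-O5 drops to a single bond. Follow the reacting atoms round: C1, H1, O5, C4, C9, C7 and back to C1. At the saddle point these atoms form a ring of six.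

Two bonds are given up, two are made, and one product holds a three-membered ring. How high is the climb, and where does the product side lie? An energy needs its convention, and for everything that comes next the level is B3LYP-D3(BJ)/def2-SVP in the gas phase and the energies are given in electronic energy, unless something else is named; a barrier is counted from the minimum at the reactant end of the path. The saddle point and the minima on both sides were optimised at that level, and every other level is a single point on those geometries. For the climb the calculation gives a 98.2 kcal/mol barrier in electronic energy above the minimum at the reactant end of the path at B3LYP-D3(BJ)/def2-SVP in the gas phase. For the product side it gives a reaction energy of 55.8 kcal/mol in electronic energy between the minima at the two ends of the path at B3LYP-D3(BJ)/def2-SVP in the gas phase.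

Now your question proper: what do the other levels give? Take the same functional and basis set without the dispersion term: going from B3LYP-D3(BJ)/def2-SVP to B3LYP/def2-SVP//B3LYP-D3(BJ)/def2-SVP, in electronic energy in the gas phase, raises the barrier, counted from the minimum at the reactant end of the path, by 2.0 kcal/mol. For the product side the calculation then gives a reaction energy of 55.3 kcal/mol in electronic energy between the minima at the two ends of the path at B3LYP/def2-SVP//B3LYP-D3(BJ)/def2-SVP in the gas phase.

Next come another functional and another basis set: going from B3LYP-D3(BJ)/def2-SVP to M06-2X/def2-TZVP//B3LYP-D3(BJ)/def2-SVP, in electronic energy in the gas phase, raises the barrier, counted from the minimum at the reactant end of the path, by 3.5 kcal/mol. Here the calculation gives a reaction energy of 54.2 kcal/mol in electronic energy between the minima at the two ends of the path at M06-2X/def2-TZVP//B3LYP-D3(BJ)/def2-SVP in the gas phase.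

The third functional uses that same basis set: going from B3LYP-D3(BJ)/def2-SVP to ωB97M-V/def2-TZVP//B3LYP-D3(BJ)/def2-SVP, in electronic energy in the gas phase, raises the barrier, counted from the minimum at the reactant end of the path, by 4.1 kcal/mol. The product side comes out as a reaction energy of 55.1 kcal/mol in electronic energy between the minima at the two ends of the path at ωB97M-V/def2-TZVP//B3LYP-D3(BJ)/def2-SVP in the gas phase.

Placed side by side, the calculation's barriers answer you: with the saddle point and the minima on both sides kept as optimised at B3LYP-D3(BJ)/def2-SVP, the barrier in electronic energy above the minimum at the reactant end of the path in the gas phase comes to 100.2 kcal/mol at B3LYP/def2-SVP, 101.7 kcal/mol at M06-2X/def2-TZVP, 102.4 kcal/mol at ωB97M-V/def2-TZVP and 98.2 kcal/mol at B3LYP-D3(BJ)/def2-SVP.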